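We start with the bonds, with the reaction written out on the board: `O=[C:1]([CH:7]=[N+:9]=[N-:5])[CH2:3]Cc1cc(F)cc(F)c1>>[N:5]#[N:9].O=[C:1]=[CH:7][CH2:3]Cc1cc(F)cc(F)c1`. C3-C7 has to form, and C3-C1 and C7-N9 have to break. As drawn, from left to right, this step is a Wolff rearrangement.

Let us read the left side slowly. C1 carries the oxygen and is bonded to two carbons, C3 and C7. C7 carries one hydrogen and is bonded to N9, and N9 is bonded to N5; as drawn, N9 bears a formal positive charge and N5 a formal negative charge. C3 is a methylene carbon, and a second methylene group links it to a benzene ring with two fluorine atoms. On the right side there are two molecules. One is `[N:5]#[N:9]`, made of N9 and N5 alone, drawn with a triple bond between them. The other is `O=[C:1]=[CH:7][CH2:3]Cc1cc(F)cc(F)c1`, where C1 is doubly bonded to the oxygen and to C7, and C3 is bonded to C7. C1-C7 rises to a double bond. C3 has to change partners, from C1 to C7, and N9 has to leave C7.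

Three things are open, and we write them up as questions. How many stages does the path have? Where on it does the transition state lie, and how high is it? And do the bonds change together or one after the other?

Before we walk along the path we fix our terms. Here energies are given in electronic energy at B3LYP-D3(BJ)/def2-SVP in the gas phase, unless something else is named, and a barrier is counted from the minimum at the reactant end of the path. For the bonds, by bond order is meant the Wiberg bond order in the IAO basis.

Now the walk, from the reactant end. As for stages, the path runs in one stage.

We stop at a point on the climb and look at the three distances on our list, C3-C7, C3-C1 and C7-N9, each with its bond order beside it. 25% into the stretch of the path in which the bonds change, the electronic energy at B3LYP-D3(BJ)/def2-SVP in the gas phase stands at 41.3 kcal/mol above the minimum at the reactant end of the path; C3-C7 is 2.36 Å long (bond order 0.07), C3-C1 is 1.56 Å long (0.89), C7-N9 is 1.94 Å long (0.48).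

Next we look for the top of the path, with the same three bonds in view. The transition state lies at 40% of the stretch of the path in which the bonds change, and judged by how far the bond changes have come, the transition state is early. The calculation places this saddle point at a 43.6 kcal/mol barrier in electronic energy above the minimum at the reactant end of the path at B3LYP-D3(BJ)/def2-SVP in the gas phase. Beside it stands a 33.2 kcal/mol barrier in electronic energy above the minimum at the reactant end of the path at ωB97M-V/def2-TZVP//B3LYP-D3(BJ)/def2-SVP in the gas phase.

Now the sequence at the three bonds on our list. Along the path C7-N9 changes before C3-C7, and along the path C3-C1 lags behind C7-N9. And at the saddle point itself? At the transition state, C7-N9 is further along than C3-C7, and at the transition state, C7-N9 is further along than C3-C1.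

We go on along the path to a point near the close of the stretch. The eye goes to C3: how far does it stand from C7 and from C1, and what is there still of C7-N9? 99% into the stretch of the path in which the bonds change, the electronic energy at B3LYP-D3(BJ)/def2-SVP in the gas phase stands at 3.1 kcal/mol below the minimum at the reactant end of the path; C3-C7 is 1.57 Å long (bond order 0.91), C3-C1 is 2.14 Å long (0.09), C7-N9 is 2.94 Å long (0.00). The point at 99% of that stretch is not the path's end: its energy stands 18.5 kcal/mol above the minimum at the product end of the path. The step has a -21.6 kcal/mol reaction energy in electronic energy between the minima at the two ends of the path at B3LYP-D3(BJ)/def2-SVP in the gas phase. B3LYP-D3(BJ)/def2-SVP puts this step's reaction energy too high: on the same geometries ωB97M-V/def2-TZVP gives -31.9 kcal/mol.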